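In `Cl[C:1]#[N+:7][O-:2].C[C@H](Br)[CH:8]=[O:3]>>C[C@H](Br)[C@@H:8]1[O:2][N:7]=[C:1](Cl)[O:3]1`, a chlorine atom sits directly on the reacting carbon C1, and the reacting carbonyl carbon C8 carries one hydrogen and a neighbouring stereocentre that bears bromine, a methyl group and hydrogen. As drawn, from left to right, this step is a 1,3-dipolar cycloaddition of a nitrile oxide to a carbonyl group. In the nitrile oxide `[O-:2][N+:7]#[C:1]Cl`, C1 is triple-bonded to N7, which carries a formal positive charge, and N7 is bonded to O2, which carries a formal negative charge. The aldehyde `C[C@H](Br)[CH:8]=[O:3]` supplies the carbonyl oxygen O3. Two bonds form: C1-O3 joins the nitrile oxide carbon to the carbonyl oxygen, and O2-C8 joins the nitrile oxide oxygen to the carbonyl carbon. O3-C8 drops to a single bond. C1-N7 is drawn double in `C[C@H](Br)[C@@H:8]1[O:2][N:7]=[C:1](Cl)[O:3]1`, a molecule without formal charges, whose five-membered ring holds C1, O3, C8, O2 and N7 and in which C8 is a new stereocentre. No structure was relaxed in a solvent model: each such model acts on the gas-phase geometries as they are; every barrier is taken from the separated molecules; one level serves throughout, B3LYP-D3(BJ)/def2-SVP, and the energies are electronic. The barrier of this step is 6.8 kcal/mol in the gas phase, 9.4 kcal/mol in a conductor-like polarizable continuum model of acetonitrile, and the shift is +2.6 kcal/mol. Looking at all 72 counted steps of this class, the barrier shifts by a median of +2.8 kcal/mol, in eight of ten steps by +2.3 kcal/mol to +3.5 kcal/mol; this step, itself counted, lies within that span. If a further step of this class is in question, add 2.8 kcal/mol to its barrier in the gas phase to estimate the one in the conductor-like model of acetonitrile; the margin that goes with the estimate is 0.7 kcal/mol, the farthest that the span runs from its median; what the margin covers is the shift's spread among the counted steps, not a model's error. Taking this step as the case, 6.8 kcal/mol plus 2.8 kcal/mol is 9.6 kcal/mol; in the conductor-like model of acetonitrile the calculation finds 9.4 kcal/mol; the two lie 0.2 kcal/mol apart, inside the margin; had nothing been added, 2.6 kcal/mol would lie between the two.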